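Start with the bonds that have to be made in `N#Cc1ccc([N:2]=[N+:9]=[N-:8])cc1.C[C:5](C)=[CH:1][N+](=O)[O-]>>C[C:5]1(C)[N:2](c2ccc(C#N)cc2)[N:9]=[N:8][C@@H:1]1[N+](=O)[O-]`: N2-C5 and N8-C1. Keep this drawing in front of you and read the labels with care. On the left stands the azide, `N#Cc1ccc([N:2]=[N+:9]=[N-:8])cc1`. N2 carries the benzene ring with the cyano group, N9 is the middle nitrogen, and N8 is the terminal one. Its partner is the alkene `C[C:5](C)=[CH:1][N+](=O)[O-]`. C5 carries two methyl groups, and C1 carries one hydrogen and the nitro group. You can see that N2 and N8 are the two outer nitrogens of the azide, while C5 and C1 are the two ends of the double bond. N2 has to join the carbon with the two methyl groups, and N8 has to join the carbon with the nitro group. N9 stays between N2 and N8 and takes on no new partner. C5-C1 drops to a single bond, and so does N2-N9. The nitro group stays on C1, the methyl groups stay on C5, and the cyano group stays on its ring, in both drawings.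

Now look at the product, `C[C:5]1(C)[C@@H:1]([N+](=O)[O-])[N:8]=[N:9][N:2]1c1ccc(C#N)cc1`. It holds a five-membered ring. Walk round it and you meet C5, N2, N9, N8 and C1, with C1 bonded back to C5.

As drawn, from left to right, this step is a 1,3-dipolar cycloaddition of an azide to an alkene.

You need two conventions before we walk the path. Unless something else is named, barriers are counted from the complex of the two partners and given in electronic energy, in the gas phase, at B3LYP-D3(BJ)/def2-SVP. Also, the bond orders are of Wiberg's kind, in the IAO basis.

Now set off from the reactant end. Look at N2 and C5, and at N8 and C1. Once 25% of the stretch of the path in which the bonds change lies behind, the electronic energy at B3LYP-D3(BJ)/def2-SVP in the gas phase has come to 19.3 kcal/mol above the complex of the two partners; N2-C5 measures 2.31 Å (bond order 0.16), N8-C1 measures 2.31 Å (0.16).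

Where does the transition state lie? The transition state lies at 44% of the stretch of the path in which the bonds change.

How high does the energy stand at that point? You are looking at a barrier that comes to 22.5 kcal/mol above the complex of the two partners, in electronic energy at B3LYP-D3(BJ)/def2-SVP in the gas phase. Next to it stands a barrier that comes to 25.6 kcal/mol above the complex of the two partners, in electronic energy at ωB97M-V/def2-TZVP//B3LYP-D3(BJ)/def2-SVP in the gas phase.

How far have the two forming bonds come there? At the transition state the two forming bonds stand, on average, at 37% of their change in bond order; under 40% counts as early and over 60% as late, so it is early; the per cent of the stretch measures something else, the place on the way.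

Seen from end to end, the path has a single stage.

Now go on along the path, and stay with the same four atoms, N2, C5, N8 and C1. Once 77% of the stretch of the path in which the bonds change lies behind, the electronic energy at B3LYP-D3(BJ)/def2-SVP in the gas phase has come to 9.4 kcal/mol above the complex of the two partners; N2-C5 measures 1.82 Å (bond order 0.69), N8-C1 measures 1.71 Å (0.81). From the point at 77% of that stretch the energy has 23.3 kcal/mol yet to fall to the minimum at the product end of the path. For the whole step, the calculation gives a reaction energy that comes to -13.9 kcal/mol between the minima at the two ends of the path, in electronic energy at B3LYP-D3(BJ)/def2-SVP in the gas phase.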